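Groups first, read straight off the reactant `COC[C:3]1=[C:1](C(C)(C)C)[O:8][C:2](=[O:9])[C:6]1=[O:5]`. C1 carries a tert-butyl group, the one substituent it has outside the ring. C3 carries a methoxymethyl group, attached through its methylene carbon, with the ether oxygen one atom further out. C1 and C3 are joined by the ring's carbon-carbon double bond. C2 and C6 carry no carbon substituent outside the ring: each is a carbonyl carbon, C2 with O9 and C6 with O5, and the two are bonded to each other. O8 is the ring oxygen, between C1 and C2, and C2 is the carbonyl carbon of a cyclic ester. C6 sits between C2 and C3 as a ketone carbon. The ring has five atoms, four carbons and one oxygen.

The whole step as drawn: `COC[C:3]1=[C:1](C(C)(C)C)[O:8][C:2](=[O:9])[C:6]1=[O:5]>>COC[C:3]([C:1](C(C)(C)C)=[O:8])=[C:6]=[O:5].[C-:2]#[O+:9]`.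

As drawn, from left to right, this step is a loss of carbon monoxide from a furan-2,3-dione to an alpha-oxoketene.

Now the account of the bonds. Two bonds break, O8-C2 and C2-C6, and no new bond forms between atoms that were apart. Both breaks are at C2, which takes C2 out of the ring with O9 still on it. That pair leaves as carbon monoxide, `[C-:2]#[O+:9]`, and C2-O9 goes from the double bond of the ring carbonyl to the triple bond drawn in the product. O8 keeps C1 as its one partner: O8-C1 rises to a double bond, and C1 becomes a ketone carbon carrying the tert-butyl group. C3-C1 drops to a single bond. C6-C3 rises to a double bond. C6 keeps O5, and C3, C6 and O5 make up the ketene unit of `COC[C:3](=[C:6]=[O:5])[C:1](=[O:8])C(C)(C)C`. In that product C3 bears the methoxymethyl group and the acyl carbon C1, next to the ketene carbon C6. The tert-butyl and methoxymethyl groups come through as drawn.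

How far have O8-C2 and C2-C6 come at the saddle point?

Energies are electronic, at B3LYP-D3(BJ)/def2-SVP in the gas phase, counted from the minimum at the reactant end of the path; how far a bond has come means the share made of its change in Wiberg bond order between the path's two ends. 34.4 kcal/mol up to the saddle point, +23.0 kcal/mol from end to end of the path. At the saddle point O8-C2 measures 2.12 Å (bond order 0.21) and C2-C6 measures 2.17 Å (bond order 0.29). There the two breaking bonds have come 73% of their way on the mean; in its class, 158 steps computed alike, the median is 69% and eight of ten lie between 65% and 74%: this step lies at the upper edge of that span, within a point of its end. Halved at the median of their reaction energies, +18.8 kcal/mol, these steps show a median of 67% at the saddle points of the less uphill half and of 72% in the other half: in this class the bonds have come less far at the saddle points of the less uphill steps; this step is of the more uphill half. The 87 classes computed alike, cut in three by their median reaction energies: in the most downhill third (-107.9 kcal/mol to -31.5 kcal/mol) the classes' saddle points lie at a median of 27%, in the middle third at 39%, in the third at the uphill end (-9.5 kcal/mol to +39.7 kcal/mol) at 51%; this step's class, at +18.8 kcal/mol, is of the last third; for related steps textbooks know this direction, the more downhill the earlier the saddle point, as the Hammond postulate. Of every 100 steps of this step's class 78 have the bond in O8-C2's place further along at the saddle point, 0 the one in C2-C6's place, and in 22 the two are level or no call can be made; for this step no call can be made. In this step's class the bonds have come within 5 points of the class's median in eight of ten or more of the steps: so much to allow for on a next step of the class; less far the less uphill that next step is.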